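Which bonds have to be made and which broken, between which labelled atoms, is read from `[CH2:7]=[N+:1]=[N-:6].CO[C:4](C)=[CH2:8]>>CO[C@:4]1(C)[N:6]=[N:1][CH2:7][CH2:8]1`. As drawn, from left to right, this step is a 1,3-dipolar cycloaddition of a diazo compound to an alkene. The diazo compound `[CH2:7]=[N+:1]=[N-:6]` is a chain of three heavy atoms: the methylene carbon C7, the central nitrogen N1 with the formal positive charge, and the terminal nitrogen N6 with the formal negative charge. The alkene `[CH2:8]=[C:4](C)OC` has its double bond between C4 and the methylene carbon C8, and C4 carries a methoxy group and a methyl group. On the product side, two bonds are new: C7-C8 and N6-C4. C7-N1 drops to a single bond. C8-C4 drops to a single bond. The product `CO[C@@:4]1(C)[CH2:8][CH2:7][N:1]=[N:6]1` is a five-membered ring without formal charges, running through C4, N6, N1, C7 and C8, with a double bond between N1 and N6. C4 is a stereocentre, drawn as one configuration, with the methoxy group, the methyl group, N6 and C8 around it. One set of geometries, optimised at B3LYP-D3(BJ)/def2-SVP, serves both levels; the comparison is of electronic energies in the gas phase; by reaction energy is meant the difference between the separate, relaxed molecules of the two sides. The reaction energy of this step is -30.1 kcal/mol at B3LYP-D3(BJ)/def2-SVP, -26.0 kcal/mol at B3LYP-D3(BJ)/def2-TZVP, a shift of +4.1 kcal/mol. Over 719 counted steps of this class, the median shift is +4.7 kcal/mol, with eight of ten between +3.8 kcal/mol and +6.3 kcal/mol; this step, one of those counted, lies inside that span. As to a further step of the class, its reaction energy at B3LYP-D3(BJ)/def2-SVP plus 4.7 kcal/mol stands for the one at B3LYP-D3(BJ)/def2-TZVP; 1.6 kcal/mol is the margin, as far as that span reaches from the median; what the margin covers is the shift's spread among the counted steps, not the error of either level. This step by the rule: -30.1 kcal/mol plus 4.7 kcal/mol comes to -25.4 kcal/mol; the calculation at B3LYP-D3(BJ)/def2-TZVP has -26.0 kcal/mol; the difference, 0.6 kcal/mol, is inside the margin. With the geometries unchanged, a better level, ωB97M-V/def2-TZVP, gives this step a reaction energy of -35.9 kcal/mol.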